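In the drawing `COC(=O)[C:6]1=[CH:4][C@H:7]2C[C@@H](C(F)(F)C(F)(F)F)[C@@H:8]1[O:5][C:3]2=O>>COC(=O)[C:6]1=[CH:8][C@H](C(F)(F)C(F)(F)F)C[CH:7]=[CH:4]1.O=[C:3]=[O:5]`, C6 bears the methyl ester group, C8 stands next to the ring carbon with the pentafluoroethyl group, C7 stands next to the ring methylene, and C3 bears a carbonyl oxygen. Each of C4, C7 and C8 carries one hydrogen. As drawn, from left to right, this step is a retro-Diels-Alder loss of carbon dioxide from the bicyclic adduct of a 2-pyrone and an alkene.

What is the molecule on the left? It is a bicyclic lactone with C7 and C8 as its bridgeheads. Three bridges of two atoms each link them: C4 and C6, joined by a double bond; the ring methylene and the carbon with the pentafluoroethyl group; and C3 and O5. In that third bridge C3 is bonded to C7, and O5 is bonded to C8.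

What stands on the right? There are two molecules. The small one, `O=[C:3]=[O:5]`, is carbon dioxide, built from C3, O5 and the carbonyl oxygen of the lactone. The other, `COC(=O)[C:6]1=[CH:8][C@H](C(F)(F)C(F)(F)F)C[CH:7]=[CH:4]1`, is a six-membered carbon ring made of C6, C8, the carbon with the pentafluoroethyl group, the methylene, C7 and C4. The ester group stands on C6.

Which bonds are gone? Two bonds break, C7-C3 and C8-O5, and these are the two links that held the third bridge to the bridgeheads.

Which bonds are new? The new bonds on the right are second bonds, between atoms already joined on the left. C7-C4 rises to a double bond, C6-C8 rises to a double bond, and O5-C3 rises to a double bond, while C4-C6 drops to a single bond.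

One set of geometries, optimised at B3LYP-D3(BJ)/def2-SVP, serves both levels; the comparison is of electronic energies in the gas phase; by reaction energy is meant the difference between the separate, relaxed molecules of the two sides.

This step's reaction energy reads -2.0 kcal/mol at B3LYP-D3(BJ)/def2-SVP and -1.3 kcal/mol at ωB97M-V/def2-TZVP; the shift is +0.7 kcal/mol.

For this class (384 counted steps), the shift has its median at +1.5 kcal/mol; +0.7 kcal/mol to +2.7 kcal/mol holds eight of ten; this step, one of those counted, lies at the lower end of that span.

For a further step in this class, the class's rule gives its reaction energy at ωB97M-V/def2-TZVP as the one at B3LYP-D3(BJ)/def2-SVP plus 1.5 kcal/mol, with a margin of 1.2 kcal/mol, as far as that span reaches from the median; such a margin covers the move from one level to the other and says nothing of the error left at the second.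

Applied to this step, the rule turns -2.0 kcal/mol into -0.5 kcal/mol (plus 1.5 kcal/mol), against -1.3 kcal/mol at ωB97M-V/def2-TZVP, 0.8 kcal/mol away, inside the margin.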